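Start with two reactions side by side: the trifluoromethyl member, `C[N+:6](=[CH2:1])[N-:7]C(=O)c1ccccc1.FC(F)(F)[C:9]#[CH:3]>>C[N:6]1[CH2:1][C:9](C(F)(F)F)=[CH:3][N:7]1C(=O)c1ccccc1`, and the methyl member, `C[N+:6](=[CH2:1])[N-:7]C(=O)c1ccccc1.C[C:9]#[CH:3]>>C[N:6]1[CH2:1][C:9](C)=[CH:3][N:7]1C(=O)c1ccccc1`. Each joins the same partner, `C[N+:6](=[CH2:1])[N-:7]C(=O)c1ccccc1`, to a carbon-carbon triple bond that carries a hydrogen on C3 and a group on C9. As drawn, that group is what separates the two. The carbon attached to C9 bears three fluorines in one member and three hydrogens in the other.

What has to happen, judging by the drawn structures? In the shared partner, N6 bears a formal plus charge, a methyl group and a double bond to the methylene carbon C1. N7 bears a formal minus charge and the benzoyl group. Two bonds form: C1-C9 and N7-C3. C1-N6 drops to a single bond, and the triple bond C9-C3 ends as a double bond. N6 and N7 stay joined throughout, and both formal charges are gone in the product, `C[N:6]1[CH2:1][C:9](C(F)(F)F)=[CH:3][N:7]1C(=O)c1ccccc1`. That molecule holds a five-membered ring, and the methyl product, `C[C:9]1=[CH:3][N:7](C(=O)c2ccccc2)[N:6](C)[CH2:1]1`, holds one as well. Read round the ring, the atoms are N6, C1, C9, C3 and N7.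

Which other groups stand on C9? The methoxy member starts from `[CH:3]#[C:9]OC` and gives `CO[C:9]1=[CH:3][N:7](C(=O)c2ccccc2)[N:6](C)[CH2:1]1`. The methylthio member starts from `[CH:3]#[C:9]SC` and gives `CS[C:9]1=[CH:3][N:7](C(=O)c2ccccc2)[N:6](C)[CH2:1]1`. The partner with the two nitrogens is the same in all four, and the same two bonds form in each. The varied group sits directly on C9, the carbon that takes the new bond to C1. C9 is in turn joined to C3, the carbon that takes the new bond to N7. By the atom attached to C9, the four members fall into two pairs. The trifluoromethyl and methyl members attach through carbon, while the methoxy and methylthio members attach through oxygen and sulfur, each of these atoms bearing a methyl group. Two questions stay open: how high is each barrier, and what else changes from member to member along with it?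

The climb to the transition state is the place to begin. Here the level is ωB97M-V/def2-TZVP//B3LYP-D3(BJ)/def2-SVP in the gas phase, energies are told in electronic energy and a barrier is measured from the separated molecules, save where something else is named. In rising order of the barrier in electronic energy above the separated molecules at ωB97M-V/def2-TZVP//B3LYP-D3(BJ)/def2-SVP in the gas phase: the trifluoromethyl member, 6.5 kcal/mol; the methylthio member, 9.3 kcal/mol; the methoxy member, 12.5 kcal/mol; the methyl member, 14.6 kcal/mol. Across the four members the calculation finds a range of 8.1 kcal/mol between the lowest and the highest value of the barrier in electronic energy above the separated molecules at ωB97M-V/def2-TZVP//B3LYP-D3(BJ)/def2-SVP in the gas phase in the series.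

What does each reaction release overall, from the separate starting molecules to the separate ring product? In rising order of the reaction energy in electronic energy between the separate, relaxed molecules of the two sides at ωB97M-V/def2-TZVP//B3LYP-D3(BJ)/def2-SVP in the gas phase: the methoxy member, -67.6 kcal/mol, and the trifluoromethyl member, -66.8 kcal/mol, about the same; the methylthio member, -61.3 kcal/mol; the methyl member, -58.7 kcal/mol. Does the reaction energy go along with the barrier here? Among the four members, in four of the five pairs that differ in both, the lower barrier in electronic energy above the separated molecules at ωB97M-V/def2-TZVP//B3LYP-D3(BJ)/def2-SVP in the gas phase goes with the lower reaction energy between the separate, relaxed molecules of the two sides, in the other one with the higher; in one further pair the barrier differs though the reaction energy does not.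

Turn now to the geometry at the saddle point. How long is the new carbon-carbon contact in each member? In rising order of the length of C1-C9 at the transition state: the methoxy member, 2.18 Å; the methyl member, 2.22 Å; the methylthio member, 2.31 Å, and the trifluoromethyl member, 2.31 Å, about the same. Does the C1-C9 distance go along with the barrier? Among the four members, in four of the five pairs that differ in both, the lower barrier in electronic energy above the separated molecules at ωB97M-V/def2-TZVP//B3LYP-D3(BJ)/def2-SVP in the gas phase goes with the longer C1-C9 distance at the transition state, in the other one with the shorter; in one further pair the barrier differs though that distance does not.

The other contact joins a nitrogen to a carbon, and each member has its own value for it. The optimised structures have N7-C3 at 2.26 Å at the transition state of the trifluoromethyl member and N7-C3 at 2.24 Å at the transition state of the methylthio member. The two remaining members have N7-C3 at 2.42 Å at the transition state of the methoxy member and N7-C3 at 2.29 Å at the transition state of the methyl member. Does the N7-C3 distance go along with the barrier? Among the four members, in three of the four pairs that differ in both, the lower barrier in electronic energy above the separated molecules at ωB97M-V/def2-TZVP//B3LYP-D3(BJ)/def2-SVP in the gas phase goes with the shorter N7-C3 distance at the transition state, in the other one with the longer; in two further pairs the barrier differs though that distance does not.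

A distance is one measure of a new bond, and its bond order is another. For what comes now, the bond orders are of Wiberg's kind, in the IAO basis, at B3LYP-D3(BJ)/def2-SVP. Where on the path does the transition state stand? The transition state is early in all four members.

How far has each of the two new bonds come in the individual members? Start again with the group bearing the three fluorines. C1-C9 has made 24% of its change in bond order at the transition state of the trifluoromethyl member, and N7-C3 has made 22% of its change in bond order. Set side by side in that member, C1-C9 and N7-C3 are about equally far along at the transition state of the trifluoromethyl member.

The group attached through sulfur comes next. C1-C9 has made 26% of its change in bond order at the transition state of the methylthio member, and N7-C3 has made 24% of its change in bond order. In the calculation, at the transition state of the methylthio member, C1-C9 and N7-C3 are about equally far along.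

Two members remain, one attached through carbon and one through oxygen. C1-C9 has made 31% of its change in bond order at the transition state of the methyl member, and N7-C3 has made 22% of its change in bond order. C1-C9 has made 30% of its change in bond order at the transition state of the methoxy member, and N7-C3 has made 20% of its change in bond order.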